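Start with what hangs on the reacting atoms. One partner is fluoroketene, `O=[C:8]=[CH:9]F`. Its end carbon, C9, carries a fluorine and a hydrogen and is double-bonded to the central carbon, C8. C8 has no substituent of its own, just an oxygen on its other side, joined by a second double bond. The other partner is cyclopropanecarbaldehyde, `C1CC1[CH:1]=[O:5]`. Its aldehyde carbon, C1, carries a hydrogen and a cyclopropyl group and is double-bonded to the oxygen O5. That group is a three-membered carbon ring, attached through one of its ring carbons. Both molecules are drawn neutral.

The whole change reads `O=[C:8]=[CH:9]F.C1CC1[CH:1]=[O:5]>>O=[C:8]1[C@H:9](F)[C@@H:1](C2CC2)[O:5]1`. The two molecules join head to tail across their double bonds: C9-C1 forms between the fluorine-bearing carbon and the aldehyde carbon, and C8-O5 forms between the central carbon and the aldehyde oxygen. In the same step, C9-C8 drops to a single bond and C1-O5 drops to a single bond. Nothing leaves, and every atom of both molecules ends up in one product.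

That product is `O=[C:8]1[C@H:9](F)[C@@H:1](C2CC2)[O:5]1`, a cyclic ester. Its ring has four atoms, three carbons and one oxygen. Going round the ring, C8 is now the ester carbonyl carbon, with its oxygen outside the ring, and it stands between O5 and C9. C9 still carries its fluorine and hydrogen and stands between C8 and C1. C1 still carries its hydrogen and the cyclopropyl group and stands between C9 and O5, the ring oxygen. The fluorine and the cyclopropyl group therefore end up on neighbouring ring carbons, and the three-membered ring comes through intact. C9 and C1 each now carry four different groups, so the product has two stereocentres, both drawn with a defined configuration.

30 reactions that we have computed ourselves make up a card of this reaction's class: each, as drawn, a [2+2] cycloaddition of a ketene with a carbonyl compound to a beta-lactone, each with a path that joins its two ends; all of them pair a monosubstituted ketene with an aliphatic aldehyde, come from parent structures in which the group on the ketene's end carbon and the group on the aldehyde's carbonyl carbon are varied, and have 7 to 9 non-hydrogen atoms in all. A barrier counts from the separated molecules; all energies are electronic, at ωB97M-V/def2-TZVP//B3LYP-D3(BJ)/def2-SVP in the gas phase. On the card the middle eight tenths of the barriers run from 11.7 kcal/mol to 23.1 kcal/mol, around a median of 18.2 kcal/mol. With each member left out in turn, the median of the others misses its barrier by 3.0 kcal/mol on the mean and comes within two kcal/mol for 50% of them. This reaction's own estimate, made without it, is 18.2 kcal/mol. Computed for this reaction itself, the barrier is 22.0 kcal/mol. Among the card's barriers this one lies inside the span that holds eight of ten. At 3.8 kcal/mol too low, the estimate's miss is larger than the card's mean error of 3.0 kcal/mol. At the saddle point, for C9-C1 eight of ten of the card's reactions have 2.32 Å to 2.46 Å, the card estimates 2.39 Å, and the calculation gives 2.46 Å; for C8-O5 eight of ten of the card's reactions have 1.59 Å to 1.80 Å, the card estimates 1.75 Å, and the calculation gives 1.60 Å. The saddle point is central, judged by how far the bond changes have come.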